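Note to self: keep what was guessed apart from what was computed. The forecaster had the structures, the bonds that change, the level, the medium and the question; it had no number of the calculation and no geometry of the saddle point.

The step as drawn: `n1c2n(c(c1)/[C:1](=[CH:8]\CN1C(=O)c3c(cccc3)C1=O)[O:9][CH2:3][CH:2]=[CH2:6])cccn2>>O=C1c2c(cccc2)C(=O)N1C[C@H:8]([CH2:6][CH:2]=[CH2:3])[C:1](c1cnc2n1cccn2)=[O:9]`

This is the Claisen rearrangement of an allyl enol ether.

Reading the drawing: in the reactant, O9 links C1 to the allyl chain made of C3, C2 and C6. C1 and C8 share one double bond, and C2 and C6 share the other. C1 also carries the fused heteroaryl ring, and C8 carries a methylene bearing the imide nitrogen. In the product, C6 is bonded to C8, and C3 and O9 are no longer bonded. C1 and O9 now share a carbonyl double bond, and C2 and C3 share a terminal double bond.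

The forecaster reasoned from the unsubstituted parent ether. It expected the fused heteroaryl ring on C1 to conjugate with the C1-O9 unit as the carbon-oxygen bond loosens. It reasoned that this should weaken that bond and bring the barrier under the parent's. The forecaster expected little net effect from the group on C8, which it judged mildly electron-withdrawing. For the geometry, the forecaster pictured a somewhat dissociative transition state with bond breaking ahead of bond formation. It expected C3-O9 to stretch slightly beyond the parent's value because the ring at C1 should offer stabilisation. It expected C6-C8 to stay long, since carbon-carbon bond formation should come early.

Now the calculation.

A neural network potential named OrbMol v2 supplied both geometries and energies.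

Barriers start from the minimum at the start of the path, as gas-phase electronic energy, unless noted.

Height comes next: the step carries a 28.7 kcal/mol barrier. The path started from a single starting conformer.

The blind guess of 26.0 kcal/mol for the barrier lies 2.7 kcal/mol under the calculated value.

For the energy balance of the whole step, the calculation finds a reaction energy of -21.5 kcal/mol between the path's two minima.

Then the bonds themselves. GFN2-xTB supplied the Wiberg bond orders.

The two bonds being made and broken show a C6-C8 bond order of 0.32 in the transition structure and a C3-O9 bond order of 0.46. Their neighbours on the oxygen side show a C1-C8 bond order of 1.42 and an O9-C1 bond order of 1.32. On the allyl side come a C2-C3 bond order of 1.36 and a C6-C2 bond order of 1.55.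

Lengths close the notes. The carbon-oxygen bond that breaks shows C3-O9 measuring 1.43 Å at the reactant end. The saddle point has C3-O9 measuring 1.89 Å in the transition state. For this bond, the guess of 2.02 Å for C3-O9 is 0.13 Å longer than the calculated value.

The new carbon-carbon bond shows C6-C8 at 1.54 Å at the product end of the path. The saddle point has C6-C8 measuring 2.24 Å in the transition state.

The forecast of 2.35 Å for C6-C8 is 0.11 Å longer than the calculated value. The potential was fitted to ωB97M-V/def2-TZVPD. A shift fitted to DFT on similar steps lowered the energy of the saddle point by three tenths of a kcal/mol.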